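`NC(=O)[CH:9]=[CH2:3].Fc1ccc([C:8](=[O:7])[O:4][OH:1])cc1>>NC(=O)[C@H:9]1[CH2:3][O:1]1.Fc1ccc([C:8]([OH:7])=[O:4])cc1`

`[CH2:3]=[CH2:9].Fc1ccc([C:8](=[O:7])[O:4][OH:1])cc1>>[CH2:3]1[CH2:9][O:1]1.Fc1ccc([C:8]([OH:7])=[O:4])cc1`

Taken from left to right as drawn, the one reaction is an epoxidation of an alkene by a peracid (the Prilezhaev reaction) and so is the other.

The same peracid stands on the left-hand side of the carbamoyl member and of the hydrogen member: a para-fluorophenyl ring that carries the peracid group, with O7 doubly bonded to C8, O4 singly bonded to C8, and the chain continuing through O1 to H1. Beside it on the left-hand side stands the alkene, with a double bond between C3 and C9: acrylamide in the carbamoyl member, ethene in the hydrogen member. The right-hand side of each reaction holds an epoxide, a three-membered ring, and para-fluorobenzoic acid. In the epoxide, O1 bridges C3 and C9; in the acid, the former H1 sits on O7. The new bonds on the right-hand side are C3-O1, C9-O1 and H1-O7. The bonds O1-O4 and O1-H1 are lost. C3-C9 drops to a single bond, C8-O7 drops to a single bond, and O4-C8 rises to a double bond. The one group that is changed is the group on C9: a carbamoyl group in the carbamoyl member, a hydrogen atom in the hydrogen member. On the left-hand side this group stands on an alkene carbon, and on the right-hand side on a ring carbon of the epoxide; on both sides, C9 is an atom whose bonds change. The nitrogen and oxygen of the carbamoyl group lie further off, attached to the carbonyl carbon that is bonded to C9.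

Right-hand side less left-hand side, taken between the separate, relaxed molecules of the two sides: that is either member's reaction energy; the reaction energies compared are electronic ones, for the gas phase; structures are not part of the comparison: reactants and products are those optimised at B3LYP-D3(BJ)/def2-SVP for both levels; lower means further towards the negative; at 1.0 kcal/mol or less apart, two reaction energies are too close to call. At B3LYP-D3(BJ)/def2-SVP, -49.0 kcal/mol is computed as the reaction energy of the carbamoyl member, -47.1 kcal/mol as that of the hydrogen member: the carbamoyl member is lower in reaction energy by 1.9 kcal/mol. For the reaction energy at ωB97M-V/def2-TZVP the calculation returns -50.9 kcal/mol for the carbamoyl member and -48.7 kcal/mol for the hydrogen member; the two differ by 2.2 kcal/mol, with the carbamoyl member the lower. The hydrogen member's reaction energy less the carbamoyl member's equals the energy of an exchange on paper, in which the hydrogen member's reaction runs forwards and the carbamoyl member's backwards. On going from B3LYP-D3(BJ)/def2-SVP to ωB97M-V/def2-TZVP the reaction energy of the carbamoyl member shifts by -1.9 kcal/mol, the one of the hydrogen member by -1.6 kcal/mol; that takes the difference from +1.9 kcal/mol to +2.2 kcal/mol: a change of 0.3 kcal/mol. From 412 reactions of this class 570 pairs were formed and counted: signs aside, the median is 1.8 kcal/mol for a reaction energy's shift and 0.2 kcal/mol for a difference's change, and 0.5 kcal/mol bounds the change in eight pairs out of ten; a lower member can be named at B3LYP-D3(BJ)/def2-SVP in 314 pairs: at ωB97M-V/def2-TZVP the same member is lower in 289, the other in none, and the call is too close in 25; this pair is part of that count. On a further pair from this class, take the difference as it stands at B3LYP-D3(BJ)/def2-SVP and use that value at ωB97M-V/def2-TZVP: eight pairs out of ten stay within 0.5 kcal/mol; of the 314 ranked pairs the ranking survives in 289; one reaction energy alone shifts by 1.8 kcal/mol in the median, at least double the 0.2 kcal/mol of a difference; agreement between the two settings is counted; the accuracy of either level is a separate matter. For this pair the rule is off by 0.3 kcal/mol, a miss within the 0.5 kcal/mol that covers eight pairs in ten; the ranking is the same both times: the carbamoyl member lies lower at B3LYP-D3(BJ)/def2-SVP and at ωB97M-V/def2-TZVP.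

How often such an estimate holds was counted on some computed cases of the class; for further cases it may hold less often.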